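When `Fc1ccc([C:6]#[N+:3][CH2-:8])cc1` meets `C/[CH:1]=[CH:4]\C(F)(F)F`, which alkene carbon bonds to which end of the chain C6, N3, C8? In the first of these structures, C6 carries the fluorophenyl group, N3 carries a formal positive charge and C8, the methylene end, a formal negative charge. The alkene has a methyl group on C1 and a trifluoromethyl group on C4, with the double bond C1-C4 between them.

The two ends of the chain can meet the two alkene carbons in two ways. In path 1, drawn as `Fc1ccc([C:6]#[N+:3][CH2-:8])cc1.C/[CH:1]=[CH:4]\C(F)(F)F>>C[C@@H:1]1[C:6](c2ccc(F)cc2)=[N:3][CH2:8][C@@H:4]1C(F)(F)F`, C6-C1 and C8-C4 form: the carbon with the fluorophenyl group bonds to the carbon with the methyl group, and the methylene end bonds to the carbon with the trifluoromethyl group. In path 2, drawn as `Fc1ccc([C:6]#[N+:3][CH2-:8])cc1.C/[CH:1]=[CH:4]\C(F)(F)F>>C[C@H:1]1[CH2:8][N:3]=[C:6](c2ccc(F)cc2)[C@H:4]1C(F)(F)F`, C6-C4 and C8-C1 form, the opposite pairing. On either path C1-C4 drops to a single bond, and C6-N3 drops from a triple to a double bond.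

The products are `C[C@@H:1]1[C:6](c2ccc(F)cc2)=[N:3][CH2:8][C@@H:4]1C(F)(F)F` and `C[C@H:1]1[CH2:8][N:3]=[C:6](c2ccc(F)cc2)[C@H:4]1C(F)(F)F`. Each drawn product holds a five-membered ring with one nitrogen atom in it. Read around the ring, the atoms run C1, C6, N3, C8, C4 on path 1 and C1, C8, N3, C6, C4 on path 2. The two products differ in their neighbours: on path 1 the ring carbon with the methyl group stands next to C6, and the ring carbon with the trifluoromethyl group stands next to C8; on path 2 these two neighbours trade places. Both paths start from the same two molecules, and both build a ring from the same five atoms.

Three things stay open. How far have the new bonds come at each transition state? How high is each barrier? And what separates the two paths, if anything does?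

Bond orders are Wiberg bond orders in the IAO basis, at B3LYP-D3(BJ)/def2-SVP. On path 1 the bonds to watch are C6-C1 and C8-C4. C6-C1 has made 25% of its change in bond order at the transition state of path 1, and C8-C4 has made 20% of its change in bond order. On path 2 the bonds to watch are C8-C1 and C6-C4. C8-C1 has made 25% of its change in bond order at the transition state of path 2, and C6-C4 has made 20% of its change in bond order.

With the bonds in hand, the energies come next. Unless something else is named, an energy here is an electronic energy at ωB97M-V/def2-TZVP on geometries from B3LYP-D3(BJ)/def2-SVP in the gas phase and a barrier is counted from the separated molecules. For the two saddle points, the barrier in electronic energy above the separated molecules at ωB97M-V/def2-TZVP//B3LYP-D3(BJ)/def2-SVP in the gas phase on path 1, 2.7 kcal/mol, and that on path 2, 3.4 kcal/mol, are about the same. Written as a single gap, the barrier in electronic energy above the separated molecules at ωB97M-V/def2-TZVP//B3LYP-D3(BJ)/def2-SVP in the gas phase of path 2 and that of path 1 lie 0.7 kcal/mol apart, which counts as about the same. For the pairing asked about at the start, path 1 and path 2 lie too close to name a winner.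

Two further comparisons remain. Where does each transition state stand along its path? The transition state is early in both paths. Side by side, the two paths are about the same in the mean share of their change in bond order that the two forming bonds have made and the synchronicity, all at the transition state.

Then come the two rings themselves, with their reaction energies. The reaction energy in electronic energy between the separate, relaxed molecules of the two sides at ωB97M-V/def2-TZVP//B3LYP-D3(BJ)/def2-SVP in the gas phase on path 1, -79.5 kcal/mol, is lower than that on path 2, -77.7 kcal/mol.

How far do the barrier values depend on the method? The level that supplied the geometries has its own pair of values: the barrier in electronic energy above the separated molecules at B3LYP-D3(BJ)/def2-SVP in the gas phase on path 1, -1.2 kcal/mol, and that on path 2, -1.4 kcal/mol, are about the same.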